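Which bonds have to be made and broken in `CC(=O)O[C:5]1=[CH:4][CH2:9][N:2]=[N:1][C@@H:3]1C>>CC(=O)O/[C:5]([CH:4]=[CH2:9])=[CH:3]\C.[N:2]#[N:1]`, and what stands on each side of it?

As drawn, from left to right, this step is a retro-Diels-Alder loss of dinitrogen from a 3,6-dihydropyridazine to a diene.

C9-N2 and C3-N1 break, and no bond appears between two atoms that were unbonded on the left. The left side is one molecule, `CC(=O)O[C:5]1=[CH:4][CH2:9][N:2]=[N:1][C@@H:3]1C`, a six-membered ring of four carbons and two nitrogens. In it, N1 and N2 are joined by a double bond, and C4 and C5 by another. C9 is a methylene carbon between C4 and N2. C3 carries one hydrogen and a methyl group, binds N1 and C5, and is a stereocentre as drawn. C5 carries the oxygen of an acetate ester group. The right side is two molecules. One is dinitrogen, `[N:2]#[N:1]`, in which N1-N2 is a triple bond. The other is the open-chain diene `[CH2:9]=[CH:4]/[C:5](=[CH:3]/C)OC(C)=O`. In it, C9-C4 rises to a double bond and C5-C3 rises to a double bond, while C4-C5 drops to a single bond between them. As drawn, the methyl group on C3 and the ester oxygen on C5 stand on the same side of C5-C3, and C3 is no longer a stereocentre.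

Reaction energies are differences between the separate, relaxed molecules of the two sides; both levels are run on one set of geometries, from B3LYP-D3(BJ)/def2-SVP; the energies are electronic, in the gas phase. The reaction energy of this step is -38.2 kcal/mol at M06-2X/def2-TZVP, -37.0 kcal/mol at ωB97M-V/def2-TZVP: a shift of +1.2 kcal/mol. Over 345 counted steps of this class, shifts run from +0.6 kcal/mol to +1.8 kcal/mol in eight cases of ten, with a median of +1.1 kcal/mol; this step is among those counted and lies inside that span. On a further step of the class, the class's rule gives its reaction energy at ωB97M-V/def2-TZVP as the one at M06-2X/def2-TZVP plus 1.1 kcal/mol; the margin is 0.7 kcal/mol, that span's farthest reach from its median; the margin tells how well the one level can stand in for the other in this class, not how accurate either is. For this step the rule yields -38.2 kcal/mol plus 1.1 kcal/mol, that is -37.1 kcal/mol; at ωB97M-V/def2-TZVP the calculation gives -37.0 kcal/mol, a gap of 0.1 kcal/mol, inside the margin.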